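What barrier and what transition state belong to the step `C[CH2:7][C@H:3](C)[C@@H:8](C)[O:2]O>>C[CH2:7][C@@H:8](C)[C@H:3](C)[O:2]O`?

The forecaster could see the two structures, the bonds that change, the level and the medium, and it could see no number of the calculation. Anyone can read the same things off the drawing. In the reactant C3 carries a hydrogen, a methyl group and the ethyl group, which is attached through its methylene carbon C7. Its neighbour C8 carries a hydrogen, a methyl group and the hydroperoxy group, which is attached through O2. In the product C7 stands on C8 and O2 stands on C3, and C3 and C8 remain joined. So two bonds break, C3-C7 and C8-O2, and two bonds form, C8-C7 and C3-O2. At the transition state the reacting atoms form a ring of four atoms.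

The forecaster pictured C7 and O2 passing each other in a bridged arrangement above the middle of the bond between C3 and C8. It reasoned that both groups would have to keep partial bonds to both carbons at once. It thought that neither carbon had a lone pair or a pi system to stabilise a cationic centre. The forecaster judged that an exchange of two saturated substituents would be unfavourable for the orbitals of a closed shell. It concluded that the barrier should lie beyond that of any ordinary bond rotation or hydrogen shift.

The forecaster reasoned that both sides had the same constitution. It argued that the ethyl and hydroperoxy groups merely swapped places between two equivalent secondary carbons. It concluded that the transition state should sit centrally along the path. The forecaster assumed that the breaking C3-C7 bond would be stretched in keeping with that position. It expected the breaking C8-O2 bond to start from a shorter carbon-oxygen distance and to stay the shorter of the two.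

For the energies, barriers are counted from the minimum at the reactant end of the path; unless something else is named they are given in electronic energy, in the gas phase, at ωB97M-V/def2-TZVP//B3LYP-D3(BJ)/def2-SVP. The calculation gives the step a 95.3 kcal/mol barrier in electronic energy above the minimum at the reactant end of the path at ωB97M-V/def2-TZVP//B3LYP-D3(BJ)/def2-SVP in the gas phase. The blind forecast of 62.0 kcal/mol for the barrier in electronic energy above the minimum at the reactant end of the path at ωB97M-V/def2-TZVP//B3LYP-D3(BJ)/def2-SVP in the gas phase was 33.3 kcal/mol too low. The exchange as a whole comes with a reaction energy of 0.0 kcal/mol in electronic energy between the minima at the two ends of the path at ωB97M-V/def2-TZVP//B3LYP-D3(BJ)/def2-SVP in the gas phase.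

The next question is the geometry of the saddle point. The optimised structure there has a single imaginary frequency of 852i cm-1. For the carbon-carbon bond that breaks, the computed path has C3-C7 measuring 1.54 Å at the reactant end of the path and C3-C7 measuring 2.10 Å at the transition state. The forecast of 2.15 Å for C3-C7 was 0.05 Å too long, which counts as a hit. The carbon-oxygen bond that breaks comes next, with C8-O2 measuring 1.43 Å at the reactant end of the path and C8-O2 measuring 2.20 Å at the transition state. For this bond, the forecast of 1.95 Å for C8-O2 was 0.25 Å too short. The two forming bonds remain. The saddle point has C8-C7 measuring 2.11 Å and C3-O2 measuring 2.20 Å. The path ends with C8-C7 measuring 1.54 Å at the product end of the path and C3-O2 measuring 1.43 Å.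

By bond order is meant the Wiberg bond order in the IAO basis, by charge the IAO charge, at B3LYP-D3(BJ)/def2-SVP. How far has each bond come? Of the breaking bonds, the saddle point keeps C3-C7 with a bond order of 0.39 at the transition state and C8-O2 with a bond order of 0.22. Of the forming bonds, it has C8-C7 with a bond order of 0.38 and C3-O2 with a bond order of 0.22. C3-C7 has made 62% of its change in bond order, and C8-O2 has made 79% of its change in bond order. C8-C7 has made 38% of its change in bond order, and C3-O2 has made 21% of its change in bond order. For the two carbon-oxygen bonds, along the path C3-O2 lags behind C8-O2. For the two bonds at C3, along the path C3-C7 changes before C3-O2. The four changes carry a synchronicity of 0.73 at the transition state. The four forming and breaking bonds have made 50% of their change in bond order on average at the transition state. The blind forecast that the transition state would be central holds: the saddle point is central.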